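`Fc1c(F)c(F)c([C@@H:8]([CH2:7][CH:6]=[CH2:2])[CH:3]=[CH2:5])c(F)c1F>>Fc1c(F)c(F)c(/[CH:8]=[CH:3]/[CH2:5][CH2:2][CH:6]=[CH2:7])c(F)c1F` and `c1ccc(O[C@H:8]([CH2:7][CH:6]=[CH2:2])[CH:3]=[CH2:5])cc1>>c1ccc(O/[CH:8]=[CH:3]/[CH2:5][CH2:2][CH:6]=[CH2:7])cc1`.

The pair shown is made of two reactions of a single class: each time, from left to right as drawn, a Cope rearrangement.

Common to both: six labelled carbons, strung as C2, C6, C7, C8, C3, C5 on the left-hand side, with double bonds C2-C6 and C3-C5 at the two ends of that chain and one hydrogen on C8. The left-hand side of the pentafluorophenyl member and of the phenoxy member is a single open-chain molecule, with C8 carrying one arm C7, C6, C2 and another arm C3, C5. The right-hand side is again a single open-chain molecule, its chain now running C8, C3, C5, C2, C6, C7. C2-C5 forms, a new bond joining the two old chain ends. C7-C8 breaks. C6-C7 rises to a double bond, and so does C8-C3, drawn trans on the right-hand side. C2-C6 drops to a single bond, as does C3-C5. The one group that is changed sits on C8. In the pentafluorophenyl member a ring carbon is bonded straight to C8, and the ring has fluorine on its five other carbons. In the phenoxy member an oxygen is bonded to C8 and a plain phenyl ring to that oxygen, which puts the ring one atom away from C8. On the left-hand side the group sits on an atom of the breaking bond C7-C8. On the right-hand side it sits at one end of the double bond C8-C3.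

What is compared throughout is the electronic reaction energy in the gas phase; one definition serves both members: right-hand side less left-hand side, taken between the reactant and the product, each at its lowest located minimum; a difference of 1.0 kcal/mol or less is too close to call; above that, the lower reaction energy is the more negative or less positive one; the same structures, those optimised at B3LYP-D3(BJ)/def2-SVP, are used at both levels.

At M06-2X/def2-TZVP the pentafluorophenyl member shows a reaction energy of -3.0 kcal/mol, the phenoxy member one of -1.5 kcal/mol; the pentafluorophenyl member's reaction energy is the lower of the two, by 1.5 kcal/mol.

The pentafluorophenyl member's reaction energy at ωB97M-V/def2-TZVP amounts to -1.7 kcal/mol, the phenoxy member's to -1.2 kcal/mol; neither is named as the lower, since 0.5 kcal/mol is too close to call.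

The phenoxy member's reaction energy less the pentafluorophenyl member's equals the energy of an exchange on paper, in which the phenoxy member's reaction runs forwards and the pentafluorophenyl member's backwards.

From M06-2X/def2-TZVP to ωB97M-V/def2-TZVP, +1.3 kcal/mol is the shift of the pentafluorophenyl member's reaction energy and +0.3 kcal/mol that of the phenoxy member's; with its sign, the difference is +1.5 kcal/mol before and +0.5 kcal/mol after the change, 1.0 kcal/mol apart.

For this class the count runs over 263 pairs, which draw on 207 reactions: by size, reaction energies shift by 0.4 kcal/mol in the median and differences change by 0.4 kcal/mol; eight in ten differences change by no more than 0.7 kcal/mol; ranking is possible at M06-2X/def2-TZVP for 187 pairs: at ωB97M-V/def2-TZVP the ranking comes out the same in 167, opposite in none, too close to call in 20; this pair was itself counted for the class.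

For one more pair from the class, the difference at M06-2X/def2-TZVP is kept as the estimate at ωB97M-V/def2-TZVP, with 0.7 kcal/mol either way covering eight cases out of ten; the lower member stays the lower in 167 of 187 pairs that can be ranked; single reaction energies are shifted no more than differences in this class: 0.4 kcal/mol against 0.4 kcal/mol in the median; the 0.7 kcal/mol reflects how the differences scatter, not how accurate either level is.

This pair's own difference changes by 1.0 kcal/mol between the two settings, outside the rule's 0.7 kcal/mol; at M06-2X/def2-TZVP the lower reaction energy belongs to the pentafluorophenyl member; at ωB97M-V/def2-TZVP the call is too close.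

How often such an estimate holds was counted on some computed cases of the class; for further cases it may hold less often.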